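The groups at the reacting atoms can be read straight off the drawing: `O=Cc1cc[c:8]([O:3]/[CH:7]=[N:4]/c2ccccc2)cc1>>O=Cc1cc[c:8]([N:4](c2ccccc2)[CH:7]=[O:3])cc1`. As drawn, from left to right, this step is a Chapman rearrangement.

On the left stands an aryl imidate, `O=Cc1cc[c:8]([O:3]/[CH:7]=[N:4]/c2ccccc2)cc1`. Its oxygen, O3, sits between two carbons: C8, a carbon of a benzene ring, and C7, the one carbon of the imidate unit. C7 bears one hydrogen and O3, and it is joined to N4 by a double bond. N4 carries an unsubstituted phenyl ring and has no other substituent. The benzene ring around C8 holds an aldehyde group at the para position, so the aldehyde carbon lies across the ring from C8. Neither ring has any further substituent. The aldehyde group and the phenyl ring stand outside the changes, and C7 keeps its hydrogen.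

The changes all lie among the four atoms C8, O3, C7 and N4. The C8-N4 bond forms and the C8-O3 bond breaks, so the aryl ring with the aldehyde group passes from oxygen to nitrogen. In the same step, O3-C7 rises to a double bond and C7-N4 drops to a single bond. Nothing enters or leaves, so the two sides are isomers.

The product is a formamide, `O=Cc1cc[c:8]([N:4]([CH:7]=[O:3])c2ccccc2)cc1`. N4 now bears three carbons: C7, C8 and the phenyl ring's carbon. C7 is a formyl carbon with O3 as its carbonyl oxygen, and C8 bears nitrogen in place of oxygen.

On geometries from B3LYP-D3(BJ)/def2-SVP throughout: electronic energies in the gas phase, with barriers from the reactant at its lowest located minimum. At B3LYP-D3(BJ)/def2-SVP this step's barrier is 41.6 kcal/mol, at B3LYP-D3(BJ)/def2-TZVP 40.4 kcal/mol: a move by -1.2 kcal/mol. Among the 102 steps of its class computed alike the median move is -0.5 kcal/mol; between -1.8 kcal/mol and +0.1 kcal/mol lie eight of ten: this step lies inside that span. Between B3LYP-D3(BJ)/def2-SVP and B3LYP-D3(BJ)/def2-TZVP the class's median move is small, -0.5 kcal/mol: on a next step of this class computed alike it is the allowance that counts: 1.3 kcal/mol around the barrier at B3LYP-D3(BJ)/def2-SVP with the median added, as in eight of ten or more of these steps. For this step the sum is 41.1 kcal/mol and the barrier at B3LYP-D3(BJ)/def2-TZVP 40.4 kcal/mol: 0.7 kcal/mol apart, within the allowance.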